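In `C[C:5](=[O:2])[SiH2:7]c1ccc(F)cc1>>C[C:5][O:2][SiH2:7]c1ccc(F)cc1` the bond to be made is Si7-O2 and the bond to be broken is Si7-C5, while C5-O2 drops to a single bond. As drawn, from left to right, this step is a 1,2-shift of silicon from carbon to oxygen in an acylsilane. The reactant is neutral and carries no formal charge on any atom. Its carbonyl carbon, C5, has three neighbours: a methyl group, the doubly bonded O2 and Si7. O2 is bonded to C5 alone. Si7 has four neighbours: C5, two hydrogens and a ring carbon of a para-fluorophenyl group. That group is a six-membered benzene ring with silicon on one ring carbon and fluorine on the ring carbon opposite, and each of the other four ring carbons bears one hydrogen. In the reactant, Si7 and O2 are both attached to C5, and the two have no bond to each other. The methyl group stays on C5 throughout the step. The two hydrogens and the aryl group stay on Si7. No hydrogen moves, and no ring opens or closes, so reactant and product are isomers. The product has Si7-O2 as its new bond, which makes O2 a bridge between C5 and Si7, and Si7 now bears O2 in place of C5. C5 is left with two neighbours, the methyl group and O2, and no hydrogen: as drawn, it is a neutral carbene carbon. Geometries from B3LYP-D3(BJ)/def2-SVP; on them electronic energies in the gas phase, barriers from the reactant at its lowest located minimum. -7.7 kcal/mol: by so much this step's barrier moves from B3LYP-D3(BJ)/def2-SVP, 34.8 kcal/mol, to ωB97M-V/def2-TZVP, 27.1 kcal/mol. Of its class 41 steps are computed alike: for them that move has a median of -6.8 kcal/mol, and eight of ten lie between -7.7 kcal/mol and -6.7 kcal/mol: this step lies at the lower edge of that span. A next step of this class computed alike: its barrier at B3LYP-D3(BJ)/def2-SVP plus the class's median, give or take 0.9 kcal/mol, is what to expect at ωB97M-V/def2-TZVP: it held in eight of ten or more of these steps. This step's own sum, 28.0 kcal/mol, misses its barrier at ωB97M-V/def2-TZVP by 0.9 kcal/mol: within the allowance; with nothing added the two barriers lie 7.7 kcal/mol apart; this step is one of the 41 steps counted.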